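`Cl[C:1]1=[CH:6][C@H:3](c2ccccc2)[N:2]=[N:4][CH2:5]1>>Cl[C:1](/[CH:6]=[CH:3]\c1ccccc1)=[CH2:5].[N:2]#[N:4]`

`COC(=O)O[C:1]1=[CH:6][C@H:3](c2ccccc2)[N:2]=[N:4][CH2:5]1>>COC(=O)O[C:1](/[CH:6]=[CH:3]\c1ccccc1)=[CH2:5].[N:2]#[N:4]`

The pair shown is made of two reactions of a single class: from left to right as drawn, a retro-Diels-Alder loss of dinitrogen from a 3,6-dihydropyridazine to a diene each time.

One group separates the two structures: C1 carries a chlorine atom in the chloro member and, through an oxygen atom, a methoxycarbonyloxy group in the methoxycarbonyloxy member. The left-hand side of each reaction holds one molecule, a six-membered ring with two adjacent nitrogen atoms and a phenyl group on a ring carbon. Around that ring the atoms run C1, C6, C3, N2, N4, C5. The right-hand side holds two molecules: dinitrogen, made of N2 and N4, and an open-chain diene with the carbon sequence C5, C1, C6, C3, which ends in a methylene group at C5 and bears the phenyl group at C3. The same bonds change in both members. C3-N2 and C5-N4 break, and the ring is gone. C3-C6 rises to a double bond, C1-C5 rises to a double bond, C6-C1 drops to a single bond and N4-N2 rises to a triple bond. The changed group stands on C1 on each side, an atom whose bonds change: on the left-hand side a ring carbon, on the right-hand side the inner carbon of the diene. C1 is bonded to C5, which loses its bond to N4, and C6 lies between C1 and C3, which loses its bond to N2.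

In the solvent model no structure is relaxed again: reactants and products stand as optimised in the gas phase; right-hand side less left-hand side, taken between the separate, relaxed molecules of the two sides: that is either member's reaction energy; the reaction energies compared are electronic ones, from the single level B3LYP-D3(BJ)/def2-SVP; lower means more negative or less positive, and a lower member is named only where the two differ by more than 1.0 kcal/mol.

In the gas phase the reaction energy of the chloro member is -31.2 kcal/mol and that of the methoxycarbonyloxy member -32.3 kcal/mol; the difference comes to 1.1 kcal/mol, and the lower value belongs to the methoxycarbonyloxy member.

In a conductor-like polarizable continuum model of toluene, -29.7 kcal/mol is computed as the reaction energy of the chloro member, -31.3 kcal/mol as that of the methoxycarbonyloxy member: a difference of 1.6 kcal/mol, and the methoxycarbonyloxy member lies lower.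

The difference, the methoxycarbonyloxy member's reaction energy less the chloro member's, is what a formal exchange would cost or give: the methoxycarbonyloxy member's reaction forwards together with the chloro member's backwards.

From the gas phase to the conductor-like model of toluene, +1.5 kcal/mol is the shift of the chloro member's reaction energy and +1.0 kcal/mol that of the methoxycarbonyloxy member's; the difference was -1.1 kcal/mol and becomes -1.6 kcal/mol: a change of 0.5 kcal/mol.

For this class the count runs over 315 pairs, which draw on 253 reactions: one reaction energy shifts by 1.7 kcal/mol and a pair's difference by 0.2 kcal/mol (median sizes); in eight pairs out of ten the difference changes by 0.4 kcal/mol at most; of 240 pairs with a lower member in the gas phase, that member is still the lower in the conductor-like model of toluene in 233, the other one in none, and the call is too close in 7; this pair is part of that count.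

Looking ahead to the next pair of this class, estimate the difference in the conductor-like model of toluene by the one in the gas phase; eight times out of ten the two lie within 0.4 kcal/mol; the ranking is kept in 233 of 240 ranked pairs; the 0.2 kcal/mol of a difference compares with 1.7 kcal/mol for a reaction energy on its own: at least double; agreement between the two settings is counted; the accuracy of the continuum model is a separate matter.

Held against that rule, this pair's difference changes by 0.5 kcal/mol, outside the rule's 0.4 kcal/mol; and the methoxycarbonyloxy member keeps the lower reaction energy from the gas phase to the conductor-like model of toluene.

How often such an estimate holds was counted on some computed cases of the class; for further cases it may hold less often.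

On the same geometries the more reliable ωB97M-V/def2-TZVP gives gas-phase reaction energies of -36.2 kcal/mol for the chloro member and -36.2 kcal/mol for the methoxycarbonyloxy member. By those values the two reaction energies are too close to rank. In toluene, by the same solvent shifts as above, they become -34.7 kcal/mol for the chloro member and -35.2 kcal/mol for the methoxycarbonyloxy member, so there the two reaction energies are too close to rank.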